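How high is the barrier in this step, and what pays for it? The step as drawn: `C1CC1[N+:6](=[CH2:5])[O-:4].C[C:1](C)=[N:3]CC#N>>C[C:1]1(C)[O:4][N:6](C2CC2)[CH2:5][N:3]1CC#N`. The step drawn here, read from left to right, is a 1,3-dipolar cycloaddition of a nitrone to an imine. Partner A is `[CH2:5]=[N+:6]([O-:4])C1CC1`, which bears O4, C5 and N6, and partner B is `C[C:1](C)=[N:3]CC#N`, which bears C1 and N3.

Reading the drawing: C5 is the methylene end of partner A, N6 carries the formal positive charge and the cyclopropyl ring, and O4 carries the formal negative charge. On partner B, two methyl groups sit on C1 and the cyanomethyl group sits on N3. Two bonds form, C5-N3 and O4-C1. C5-N6 drops to a single bond, and so does N3-C1. The product holds a five-membered ring of C1, O4, N6, C5 and N3, with the formal charges gone.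

Open questions for the saddle point: how long are the new bonds there, how far has each come, and where does that point lie between reactant and product?

The transition state is endo, its reacting atoms forming a ring of five atoms. Its geometry has lengths of 1.96 Å for C5-N3 and 2.02 Å for O4-C1 at the transition state. For scale, the path finishes with C5-N3 measuring 1.46 Å at the product end of the path and O4-C1 measuring 1.45 Å. Bond orders are Wiberg bond orders in the IAO basis and charges are IAO charges, at B3LYP-D3(BJ)/def2-SVP. How far along are the two new bonds? C5-N3 stands at 47% of its change in bond order at the transition state, and O4-C1 stands at 42% of its change in bond order. The two forming bonds have made 44% of their change in bond order on average. And the bonds already present in partner A and partner B? The saddle point has C5-N6 with a bond order of 1.36, N3-C1 with a bond order of 1.41 and N6-O4 with a bond order of 1.14. Putting the point on the path, this is a central transition state, and the path has a single stage. The optimised structure also carries a synchronicity of 0.94 at the transition state.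

Which partner gives electrons? Two places to look: the orbitals and the charges. The gap from the HOMO of partner B to the LUMO of partner A at B3LYP-D3(BJ)/def2-SVP, 6.4 eV, is larger than the gap from the HOMO of partner A to the LUMO of partner B at B3LYP-D3(BJ)/def2-SVP, 5.5 eV. On C5, the calculation pairs a charge of -0.25 e on C5 at the reactant end of the path with a charge of -0.11 e on C5 at the transition state. On N3, the matching pair is a charge of -0.32 e on N3 at the reactant end of the path and a charge of -0.31 e on N3 at the transition state.

Now the energy. Unless something else is named, barriers are counted from the separated molecules and given in electronic energy, in the gas phase, at ωB97M-V/def2-TZVP//B3LYP-D3(BJ)/def2-SVP. The calculation gives a 12.2 kcal/mol barrier at ωB97M-V/def2-TZVP//B3LYP-D3(BJ)/def2-SVP in the gas phase, in electronic energy, above the separated molecules. What does it cost to bend each partner into shape, and what comes back once they interact? The 16.8 kcal/mol of electronic energy to distort partner A, the 12.2 kcal/mol of electronic energy to distort partner B and the electronic interaction energy of -22.3 kcal/mol between them add up to the barrier of 6.7 kcal/mol in electronic energy above the separated molecules at B3LYP-D3(BJ)/def2-SVP in the gas phase. Where does the step end? It ends with a -26.7 kcal/mol reaction energy at ωB97M-V/def2-TZVP//B3LYP-D3(BJ)/def2-SVP in the gas phase, in electronic energy, between the separate, relaxed molecules of the two sides.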